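`C[N-:9][N+:6]#[C:4]C(F)(F)F.FC(F)(F)[C:5]#[CH:1]`

The ring to draw out for this step: at the saddle point the reacting atoms N9, N6, C4, C5 and C1 form a ring of five atoms, and every bond that changes lies on it. The reaction as drawn, with labels on those atoms: `C[N-:9][N+:6]#[C:4]C(F)(F)F.FC(F)(F)[C:5]#[CH:1]>>C[n:9]1[n:6][c:4](C(F)(F)F)[c:5](C(F)(F)F)[cH:1]1`. As drawn, from left to right, this step is a 1,3-dipolar cycloaddition of a nitrile imine to an alkyne.

Start with the left-hand molecule, `C[N-:9][N+:6]#[C:4]C(F)(F)F`, the nitrile imine. Its chain runs from the methyl group through N9 and N6 to C4 and on to a trifluoromethyl group. N9 bears the methyl group and a formal negative charge. N6 stands in the middle of the chain, carries a formal positive charge and no substituent, and is joined to C4 by a triple bond as drawn. C4 bears the trifluoromethyl group. The second molecule, `[CH:1]#[C:5]C(F)(F)F`, is the alkyne: a terminal triple bond C5-C1, with a trifluoromethyl group on C5 and one hydrogen on C1.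

Now the connections. Reading the labels across the arrow, two new bonds appear between the molecules. C4-C5 forms, joining the carbon end of the nitrile imine to the alkyne carbon with the trifluoromethyl group. N9-C1 forms, joining the nitrogen end to the alkyne carbon with the hydrogen. Nothing breaks as drawn. C4-N6 and C5-C1 are triple in the reactants, and the product's ring holds each as a double bond in a drawing with alternating bonds. N6-N9 is a single line in both drawings. The formal charges on N9 and N6 are gone from the drawn product.

The product is `C[n:9]1[cH:1][c:5](C(F)(F)F)[c:4](C(F)(F)F)[n:6]1`, a pyrazole, with N9, N6, C4, C5 and C1 in a five-membered ring. Going round that ring: N9 keeps the methyl group, N6 stays bare, C4 and C5 are neighbours and each keeps its trifluoromethyl group, and C1 keeps its hydrogen, next to N9. Every group on the reacting atoms comes through the step on the atom where it began.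

A bond's progress is the share made of its change in Wiberg bond order from end to end of the path; the energies, electronic, in the gas phase, at B3LYP-D3(BJ)/def2-SVP, count from the complex of the two partners. The step has a barrier of 5.7 kcal/mol and a reaction energy of -117.3 kcal/mol. The saddle point has C4-C5 at 2.38 Å (bond order 0.19) and N9-C1 at 2.42 Å (bond order 0.19). There the two forming bonds have come 14% of their way on the mean; in its class, 149 steps computed alike, the median is 15% and eight of ten lie between 13% and 17%: this step lies at the lower edge of that span, within a point of its end. These steps split at their median reaction energy, -107.9 kcal/mol: the more downhill half has its saddle points at a median of 14%, the other half at 16%: 2 points apart, the more downhill half the less far along, but step by step the tie is weak (a correlation of +0.44 between reaction energy and progress; under +0.50): in this class the two halves do not part clearly; this step is of the more downhill half. Three classes computed alike, in the order of their median reaction energies, each with that median and with the median of how far the bonds have come at its saddle points: this step's own class, 149 steps: -107.9 kcal/mol, 15%; 66 steps of the kind a transfer of two hydrogens from formic acid to a carbonyl group, drawn as one step: -17.7 kcal/mol, 42%; 128 steps of the kind a loss of dihydrogen from a five-membered ring (a 1,4-elimination across the ring): +10.1 kcal/mol, 47%. A next step of this step's class has 2 points to allow for around the class's median: eight of ten or more of its steps keep within that.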